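`C[CH2:5][CH2:2][O:8][CH:9]=[O:1]>>C[CH:5]=[CH2:2].[O:8]=[CH:9][OH:1]`

`CC(=O)O[CH2:5][CH2:2][O:8][CH:9]=[O:1]>>CC(=O)O[CH:5]=[CH2:2].[O:8]=[CH:9][OH:1]`

Taken from left to right as drawn, each of the two reactions is an ester pyrolysis (syn elimination of an acid from a carboxylic or carbonic ester).

The single change is the group on O8: propyl in the propyl member, 2-acetoxyethyl in the 2-acetoxyethyl member. In both, O8 is bonded to C2 and C2 to C5, and the two groups differ at C5, which carries a methyl group in the propyl member and an acetoxy group, joined through oxygen, in the 2-acetoxyethyl member. The left-hand side of each reaction is one formate ester. The right-hand side is two molecules: formic acid and an alkene, propene for the propyl member and vinyl acetate for the 2-acetoxyethyl member. In both, the H5-O1 bond forms, the H5-C5 and C2-O8 bonds break, C5-C2 rises to a double bond, O8-C9 rises to a double bond and C9-O1 drops to a single bond. The changed group sits on C5 on both sides, directly on an atom whose bonds change.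

The level B3LYP-D3(BJ)/def2-SVP and the gas phase are common to the four reaction energies; lower means more negative or less positive, and a lower member is named only where the two differ by more than 1.0 kcal/mol; one definition serves both members: right-hand side less left-hand side, taken between the separate, relaxed molecules of the two sides; the structures of reactants and products were optimised once, at B3LYP-D3(BJ)/def2-SVP, and their harmonic frequencies come from that level too; each free energy is that of ideal gases at 1 atm and 298.15 K; both reactions split one molecule into two; the entropy gained with the new free motion enters only the free energy, with a minus sign.

In electronic energy the propyl member shows a reaction energy of 20.2 kcal/mol, the 2-acetoxyethyl member one of 19.5 kcal/mol; neither is named as the lower, since 0.7 kcal/mol is too close to call.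

For the reaction energy in free energy the calculation returns 5.2 kcal/mol for the propyl member and 3.6 kcal/mol for the 2-acetoxyethyl member; the 2-acetoxyethyl member's reaction energy is the lower of the two, by 1.6 kcal/mol.

The 2-acetoxyethyl member's reaction energy less the propyl member's equals the energy of an exchange on paper, in which the 2-acetoxyethyl member's reaction runs forwards and the propyl member's backwards.

The shifts from electronic energy to free energy are -15.0 kcal/mol (the propyl member) and -15.9 kcal/mol (the 2-acetoxyethyl member); the difference was -0.7 kcal/mol and becomes -1.6 kcal/mol: a change of 0.9 kcal/mol.

From 168 reactions of this class 156 pairs were formed and counted: 0.5 kcal/mol is the median size of a difference's change, 14.8 kcal/mol that of a reaction energy's shift; in eight pairs out of ten the change is 1.0 kcal/mol or less; 87 pairs can be ranked in electronic energy, and in free energy the ranking is unchanged in 72, reversed in none and lost, as too close, in 15; the pairs counted for the class include this pair.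

In the case of one more pair from this class, carry the difference in electronic energy over unchanged; eight times out of ten the difference in free energy lies within 1.0 kcal/mol of that; the ranking is kept in 72 of 87 ranked pairs; for a single reaction energy the median shift is 14.8 kcal/mol: at least twice a difference's 0.5 kcal/mol; the counts compare one setting with the other and give no verdict on the harmonic treatment.

This pair: a change of 0.9 kcal/mol in the difference, within the 1.0 kcal/mol that covers eight pairs in ten; in electronic energy no lower member can be named, while in free energy the 2-acetoxyethyl member lies lower.

How often such an estimate holds was counted on some computed cases of the class; for further cases it may hold less often.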